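Start with what the drawing shows. The reactant `C[C:4]1=[C:3](N)O[CH:6](C)[C:2]1=[O:9]` is a five-membered ring holding one oxygen. C4 carries a methyl group, C3 carries the amino group and is bonded to the ring oxygen, C6 carries a methyl group and one hydrogen and is also bonded to the ring oxygen, and C2 is the carbonyl carbon with O9 on it. C2 stands between C6 and C4.

The product `C[C:4](=[C:2]=[O:9])[C:3]1(N)O[CH:6]1C` keeps all the atoms but joins them differently. C6-C2 breaks, which opens the five-membered ring next to the carbonyl group. C6-C3 forms, and with the oxygen that already bridges C6 and C3 this closes a three-membered ring. C3-C4 drops to a single bond and C2-C4 rises to a double bond. C2 then holds two double bonds, one to C4 and one to O9. The amino group stays on C3, now a carbon of the small ring.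

At the saddle point, four of the five labelled atoms form a ring, and one bond that changes only in its computed order, C2-O9, lies outside it. The geometries come from B3LYP-D3(BJ)/def2-SVP.

Note to self on conventions: what follows is electronic energy at B3LYP-D3(BJ)/def2-SVP in the gas phase wherever nothing else is named, with each barrier counted from the minimum at the reactant end of the path.

Questions to carry forward. What does going to each of the other two levels do to the barrier? How high is the barrier at each level?

Shifts come ahead of the absolute values, starting with the level that shares the basis set: set against B3LYP-D3(BJ)/def2-SVP, B3LYP/def2-SVP//B3LYP-D3(BJ)/def2-SVP moves the barrier, counted from the minimum at the reactant end of the path, by 0.1 kcal/mol, which counts as about the same, both in electronic energy in the gas phase. For the remaining level, set against B3LYP-D3(BJ)/def2-SVP, M06-2X/def2-TZVP//B3LYP-D3(BJ)/def2-SVP lowers the barrier, counted from the minimum at the reactant end of the path, by 1.2 kcal/mol, both in electronic energy in the gas phase.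

Now the barriers themselves: keeping the structures of the saddle point and of the minima on both sides as B3LYP-D3(BJ)/def2-SVP gave them, the barrier in electronic energy above the minimum at the reactant end of the path in the gas phase is 78.5 kcal/mol at B3LYP-D3(BJ)/def2-SVP, 78.4 kcal/mol at B3LYP/def2-SVP and 77.4 kcal/mol at M06-2X/def2-TZVP.

The reaction energies get their own paragraph. The geometry's own level yields a 50.4 kcal/mol reaction energy in electronic energy between the minima at the two ends of the path at B3LYP-D3(BJ)/def2-SVP in the gas phase. Next in the same order comes a 50.4 kcal/mol reaction energy in electronic energy between the minima at the two ends of the path at B3LYP/def2-SVP//B3LYP-D3(BJ)/def2-SVP in the gas phase. The remaining single point returns a 44.6 kcal/mol reaction energy in electronic energy between the minima at the two ends of the path at M06-2X/def2-TZVP//B3LYP-D3(BJ)/def2-SVP in the gas phase.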